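Look at `C1C[N+:3]([O-:6])=[CH:5]C1.C[N:8]=[CH2:1]>>C[N:8]1[C@H:5]2CCC[N:3]2[O:6][CH2:1]1` and name the bonds. C5-N8 forms and O6-C1 forms, so you have two new bonds to account for. Nothing is drawn as broken outright, but C5-N3 drops to a single bond, and N8-C1 drops to a single bond as well. Now read the partners. In `[O-:6][N+:3]1=[CH:5]CCC1`, N3 carries the formal positive charge, O6 carries the formal negative charge, and C5 is tied to N3 by a double bond. In `[CH2:1]=[N:8]C`, C1 is a methylene end, double-bonded to N8, and N8 bears the methyl group. The product `C[N:8]1[CH2:1][O:6][N:3]2CCC[C@H:5]12` has a new five-membered ring made of C5, N8, C1, O6 and N3.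

The step drawn here, read from left to right, is a 1,3-dipolar cycloaddition of a nitrone to an imine.

The saddle point in front of you is the exo one, with the reacting atoms in a ring of five. So what does this step cost? Which number do you quote as its barrier, and how far does that number move when you change the kind of energy or the method?

Energies are given in electronic energy at ωB97M-V/def2-TZVP//B3LYP-D3(BJ)/def2-SVP in the gas phase, unless something else is named, and a barrier is counted from the separated molecules. Your starting number is a barrier of 10.4 kcal/mol in electronic energy above the separated molecules at ωB97M-V/def2-TZVP//B3LYP-D3(BJ)/def2-SVP in the gas phase. Now walk up the ladder of energy kinds. Next comes a barrier of 12.5 kcal/mol in electronic energy with zero-point energy above the separated molecules at ωB97M-V/def2-TZVP//B3LYP-D3(BJ)/def2-SVP in the gas phase. Behind it stands a barrier of 11.6 kcal/mol in enthalpy above the separated molecules at ωB97M-V/def2-TZVP//B3LYP-D3(BJ)/def2-SVP in the gas phase.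

What is a free energy of activation? It is the cost of carrying the starting molecules up to the transition state at a given temperature and pressure, with the thermal motion of the molecules counted in.

The harmonic treatment gives a barrier of 25.1 kcal/mol in free energy (harmonic, 1 atm) above the separated molecules at ωB97M-V/def2-TZVP//B3LYP-D3(BJ)/def2-SVP in the gas phase. Handle the low modes another way and you read a barrier of 25.2 kcal/mol in free energy (low modes after Grimme, 1 atm) above the separated molecules at ωB97M-V/def2-TZVP//B3LYP-D3(BJ)/def2-SVP in the gas phase. Change the standard state as well, and the calculation arrives at a barrier of 23.3 kcal/mol in free energy (low modes after Grimme, 1 M) above the separated molecules at ωB97M-V/def2-TZVP//B3LYP-D3(BJ)/def2-SVP in the gas phase. Its harmonic counterpart is a barrier of 23.2 kcal/mol in free energy (harmonic, 1 M) above the separated molecules at ωB97M-V/def2-TZVP//B3LYP-D3(BJ)/def2-SVP in the gas phase. You can also state the step from bare energy as a shift: going from electronic energy to free energy (low modes after Grimme, 1 M) at B3LYP-D3(BJ)/def2-SVP in the gas phase raises the barrier, counted from the separated molecules, by 12.9 kcal/mol.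

And the method? Keep the geometries exactly as they are and change nothing else. With the saddle point and the minima on both sides kept as optimised at B3LYP-D3(BJ)/def2-SVP, the barrier in electronic energy above the separated molecules in the gas phase comes to 7.8 kcal/mol at B3LYP-D3(BJ)/def2-SVP, 12.2 kcal/mol at B3LYP-D3(BJ)/def2-TZVP, 9.8 kcal/mol at M06-2X/6-311+G(d,p) and 10.4 kcal/mol at ωB97M-V/def2-TZVP. Take the two shifts one at a time. Set against B3LYP-D3(BJ)/def2-SVP, B3LYP-D3(BJ)/def2-TZVP//B3LYP-D3(BJ)/def2-SVP raises the barrier, counted from the separated molecules, by 4.4 kcal/mol, both in electronic energy in the gas phase. Set against B3LYP-D3(BJ)/def2-SVP, M06-2X/6-311+G(d,p)//B3LYP-D3(BJ)/def2-SVP raises the barrier, counted from the separated molecules, by 2.0 kcal/mol, both in electronic energy in the gas phase.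

Where does the step lead? The path ends with a -20.8 kcal/mol reaction energy in electronic energy between the minima at the two ends of the path at ωB97M-V/def2-TZVP//B3LYP-D3(BJ)/def2-SVP in the gas phase. The same path shows a -13.9 kcal/mol reaction energy in electronic energy between the minima at the two ends of the path at B3LYP-D3(BJ)/def2-SVP in the gas phase.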